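`CCO[C@@H:8](C)[C:7](=O)[N:3]=[N+:5]=[N-:6]>>CCO[C@@H:8](C)[N:3]=[C:7]=O.[N:5]#[N:6]`

`COC[C@H:8](C)[C:7](=O)[N:3]=[N+:5]=[N-:6]>>COC[C@H:8](C)[N:3]=[C:7]=O.[N:5]#[N:6]`

Each of the two reactions drawn here, read from left to right, is a Curtius rearrangement.

What stays the same in both reactions is the reacting core: an acyl azide whose carbonyl carbon C7 is joined to the stereocentre C8 and to N3, with N3 at the head of the chain of nitrogens N3, N5 and N6. In the ethoxy member and the methoxymethyl member alike, the same bonds change. The C8-N3 bond forms, while the C8-C7 bond and the N3-N5 bond break. The C7-N3 bond rises to a double bond, and the N5-N6 bond rises to a triple bond. Apart from C7, C8 carries a hydrogen and a methyl group in both molecules. The one group that is changed stands on C8 itself, an atom that gains one bond and loses another. In the ethoxy member that group is ethoxy, with its oxygen bonded directly to C8. In the methoxymethyl member it is methoxymethyl, with a methylene carbon bonded to C8 and, on that carbon, an oxygen that bears a methyl group. Each reaction gives two products: an isocyanate, in which N3 links C8 to C7 and C7 keeps its oxygen, and dinitrogen, made up of N5 and N6.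

For either member a barrier is the height above the reactant at its lowest located minimum; each structure is the one optimised at B3LYP-D3(BJ)/def2-SVP, whatever the level of its energy; the kind of energy and the medium stay the same throughout: electronic energy, in the gas phase; two barriers that lie 1.0 kcal/mol or less apart count as too close to call.

At B3LYP-D3(BJ)/def2-SVP one finds a barrier of 34.0 kcal/mol for the ethoxy member and of 35.7 kcal/mol for the methoxymethyl member: the two lie 1.7 kcal/mol apart, and the ethoxy member has the lower barrier.

The ethoxy member comes to a barrier of 29.2 kcal/mol at B3LYP-D3(BJ)/def2-TZVP, the methoxymethyl member to one of 30.1 kcal/mol; at 0.9 kcal/mol apart the two are too close to call.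

With the change of level the ethoxy member's barrier moves by -4.8 kcal/mol and the methoxymethyl member's by -5.6 kcal/mol; the methoxymethyl member's barrier less the ethoxy member's makes a gap of +1.7 kcal/mol before the change and of +0.9 kcal/mol after, a move of 0.8 kcal/mol.

For the 297 pairs counted in this class, which 203 reactions make up, barriers move by 5.7 kcal/mol in the median, gaps by 0.2 kcal/mol, each taken without its sign; in eight of ten pairs the gap moves by 0.6 kcal/mol at most; where the gap is called at B3LYP-D3(BJ)/def2-SVP, in 146 pairs, the order holds at B3LYP-D3(BJ)/def2-TZVP in 129, turns in none and is too close to call in 17; this pair is one of those counted.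

When a further pair of the class is taken up, take the gap at B3LYP-D3(BJ)/def2-SVP as the estimate of the gap at B3LYP-D3(BJ)/def2-TZVP, usually to within 0.6 kcal/mol; the barriers themselves move at least twice as far: 5.7 kcal/mol in the median against 0.2 kcal/mol; how true either level is lies outside these numbers.

This pair's gap moves by 0.8 kcal/mol, beyond the allowance of 0.6 kcal/mol; the pair's order, called at B3LYP-D3(BJ)/def2-SVP, comes too close to call at B3LYP-D3(BJ)/def2-TZVP.

How often such an estimate holds was counted on some computed cases of the class; for further cases it may hold less often.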